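Which bonds change in this step, and what stands at its reacting atoms?

Take the groups first, as drawn in `C[C:2](=[O:9])/[CH:7]=[C:8](/C(F)(F)F)[CH3:3]>>C/[C:2]([OH:9])=[CH:7]/[C:8](C(F)(F)F)=[CH2:3]`: the methyl carbon C3 and the trifluoromethyl group both stand on C8, while the carbonyl carbon C2 bears a second methyl group. As drawn, from left to right, this step is a [1,5] sigmatropic shift of hydrogen from a methyl group, cis to the carbonyl group, to the oxygen of an enone or enal, giving a dienol.

The reactant, `C[C:2](=[O:9])/[CH:7]=[C:8](\[CH3:3])C(F)(F)F`, is the enone. Its carbonyl oxygen O9 sits on C2 and holds no hydrogen, its carbon-carbon double bond joins C7 to C8, and C3 holds H3 as one of its three hydrogens. The product, `[CH2:3]=[C:8](/[CH:7]=[C:2](/C)[OH:9])C(F)(F)F`, is the dienol. There O9 carries the former H3 as a hydroxyl group, and C3 is a methylene end. Neither structure carries a formal charge.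

Five atoms lie on the path from the carbon that gives up H3 to the oxygen that receives it: C3, C8, C7, C2 and O9. At the two ends of that path, the bond H3-C3 breaks and the new bond H3-O9 forms. Between the ends, the double bonds are redrawn. C3-C8 rises to a double bond, and C7-C2 rises to a double bond. C8-C7 drops to a single bond, and C2-O9 drops to a single bond.

Throughout this class one molecule becomes another; both reaction energies are differences between the reactant and the product, each at its lowest located minimum, product side less reactant side; a single level serves throughout, B3LYP-D3(BJ)/def2-SVP in the gas phase, for geometries and harmonic frequencies too. The electronic reaction energy of this step, 10.2 kcal/mol, becomes 10.9 kcal/mol with zero-point energy: the correction amounts to +0.7 kcal/mol. Zero-point energy is what vibrations hold even at absolute zero; as many molecules leave as entered, and what changes is how stiff the vibrations are. Over all 14,077 computed steps in which one molecule becomes another, whatever their class, none larger than 26 non-hydrogen atoms, the median correction is 0.0 kcal/mol, four in five from -0.9 kcal/mol to +1.8 kcal/mol; for any such step of a class not counted here the electronic reaction energy stands as the estimate; margin 1.8 kcal/mol. Counting this class alone, 153 steps give a median correction of +0.8 kcal/mol, four in five between +0.5 kcal/mol and +1.0 kcal/mol; the step told here stands inside that range. The class's rule gives a further step's reaction energy with zero-point energy as its electronic reaction energy plus 0.8 kcal/mol, give or take 0.3 kcal/mol, as far as that range reaches from the median; such a margin covers the correction alone and says nothing of how accurate either reaction energy is. This step by the coarser rule: 10.2 kcal/mol unchanged, against 10.9 kcal/mol from the calculation, a gap of 0.7 kcal/mol, inside that rule's margin of 1.8 kcal/mol. With the class's median instead, 10.2 kcal/mol plus 0.8 kcal/mol makes 11.0 kcal/mol, 0.1 kcal/mol away from the computed 10.9 kcal/mol, inside the class's margin of 0.3 kcal/mol; the nearer estimate is the class's.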